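A: Start with the bonds, and with the drawing that carries them. `[Au+:4]<-1(<-[C:7]2N(C=CN2C(C)C)C(C)C)<-[C:6](#[C:1]1C)c1c(c(C(OCC)=O)n(c1[NH2:5])-n1c(=[O:3])c2ccccc2nc1C)N>>[Au:4](<-[C:7]1N(C(C)C)C=CN1C(C)C)[C:6]1=[C:1]([NH2+:5]c2c1c(N)c(n2-n1c(=[O:3])c2ccccc2nc1C)C(=O)OCC)C`

B: In the drawing C1-N5 forms while Au4-C1 breaks.

A: Behind both energies and geometries stands OrbMol v2, a neural network potential.

B: Before the shapes, how do we read the gold in that drawing?

A: An arrow in the drawing shows a ligand atom that lends electrons to the metal, and neighbouring carbons with arrows are held side-on as one unit.

B: At the start Au4 carries a diisopropyl imidazolylidene carbene. The side-on partner on Au4 is the alkyne C6-C1, with a methyl group on C1 and a pyrrole carbon on C6.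

A: What surrounds that pyrrole carbon?

B: Its ring neighbours each carry an amino group, and N5, with H5 on it, belongs to the neighbour that also touches the ring nitrogen. That ring nitrogen carries a methyl quinazolinone through a nitrogen-nitrogen bond, and O3 is the carbonyl oxygen of that quinazolinone. An ethyl ester sits on the remaining pyrrole carbon.

A: And the end drawing?

B: C6 and C1 now belong to a new ring fused to the pyrrole, N5 bears the positive charge, and Au4 holds C6 and the carbene carbon C7.

A: What happens here is the closure of a five-membered ring by a neighbouring heteroatom on a gold-bound alkyne.

B: The complex bears a single positive charge in all, and no counterion was included.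

A: The drawing leaves questions. How far apart are C1 and N5 at the top of the path? How does the gold travel along the alkyne? Does the line through the gold stay straight? Does H5 come near O3?

B: At the transition state C1-N5 is 2.23 Å, in the second minimum 1.54 Å. In the first minimum Au4-C1 is 2.23 Å, at the transition state 2.82 Å, in the second minimum 3.06 Å. Au4-C6 passes from 2.31 Å in the first minimum to 2.08 Å at the transition state and to 2.04 Å in the second minimum. The angle Au4-C6-C1 reads 112° in the transition structure, against 71° in the first minimum and 128° in the second minimum.

A: And the alkyne itself?

B: C6-C1 moves from 1.23 Å in the first minimum to 1.27 Å in the transition structure and to 1.34 Å in the second minimum.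

A: And the carbene side of the gold?

B: At the saddle point the angle C7-Au4-C6 is 175°, in the second minimum 178°. Au4-C7 moves from 2.03 Å through 2.04 Å at the transition state to 2.05 Å.

A: Now H5.

B: In the first minimum H5···O3 is 4.0 Å, at the transition state 2.3 Å, in the second minimum 1.9 Å.

A: What does the step cost in energy?

B: OrbMol v2 imitates ωB97M-V/def2-TZVPD; a small network taught at that level on like steps corrected the electronic energies.

A: The electronic energies hold no zero-point energy.

B: Counting starts at the first minimum, with gas-phase electronic energy.

A: The path to the new ring climbs over a 29.0 kcal/mol barrier.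

B: One starting conformer stands behind the barrier.

A: The step ends 16.1 kcal/mol above its start.

B: The end complex then faces a barrier of 12.9 kcal/mol for the way back.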